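The forecaster thought at once of two substituents: a thienyl ring on a conjugated chain and a cyano group on a triple bond. The reaction as drawn is `c1csc(/[CH:7]=[CH:5]/[CH:6]=[CH2:8])c1.C[C:2]#[C:3]C#N>>C[C:2]1=[C:3](C#N)[C@H:7](c2cccs2)[CH:5]=[CH:6][CH2:8]1`. As drawn, from left to right, this step is a Diels-Alder reaction with an alkyne as the dienophile. Partner A is `[CH2:8]=[CH:6]/[CH:5]=[CH:7]/c1cccs1`, which bears C5, C6, C7 and C8, and partner B is `C[C:2]#[C:3]C#N`, which bears C2 and C3.

Reading the drawing atom by atom, C8 is the methylene end of the chain and C7 is the end that bears the thienyl ring. On the triple bond, C2 bears a methyl group and C3 bears the cyano group. The new bonds C8-C2 and C7-C3 close a six-membered ring. C6-C5 rises to a double bond, while C8-C6 and C5-C7 each drop to a single bond. C2-C3 drops from a triple to a double bond. The thienyl ring stays on C7, the cyano group on C3 and the methyl group on C2.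

The forecaster reasoned that the cyano group would make the alkyne the electron-poor partner, and that the thienyl ring would feed density into the diene. It reasoned that the largest occupied-orbital amplitude should lie on C8 and the largest empty-orbital amplitude on C2. The forecaster concluded that C8 and C2 should have the strongest frontier interaction, and that their bond should be the shorter one at the saddle point. The forecaster judged the C7-C3 contact to be electronically weaker. It expected that contact to trail, with the thienyl ring and the cyano group having to approach each other. For the height of the barrier, the forecaster reasoned that the linear triple bond would have to bend at a cost in energy. It expected the methyl group on C2 to add a small penalty. The forecaster assumed that the cyano and thienyl groups would work against these costs, and it judged the balance to give a barrier in one definite range. The forecaster pictured both forming bonds as still distant from their final lengths and both partners as partly distorted. It concluded that the saddle point should sit centrally on the path.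

The calculation can now take these points one at a time, beginning with the geometry of the saddle point. At the methylene end of the chain, the optimised structure has a C8-C2 distance of 2.04 Å at the transition state. The forecast of 2.15 Å for C8-C2 came out 0.11 Å too long, which counts as a hit. The contact at the thienyl-bearing end stands at a C7-C3 distance of 2.78 Å. The forecast of 2.45 Å for C7-C3 came out 0.33 Å too short. The closed ring then has a C8-C2 distance of 1.50 Å at the product end of the path and a C7-C3 distance of 1.53 Å.

Distances alone leave open how much bonding has developed at the saddle point, and a second measure helps here: the bond orders are of Wiberg's kind, in the IAO basis and the charges are IAO charges, at B3LYP-D3(BJ)/def2-SVP. The two new contacts carry a bond order of 0.43 for C8-C2 at the transition state and a bond order of 0.13 for C7-C3. C8-C2 stands at 42% of its change in bond order, and C7-C3 stands at 14% of its change in bond order. The two forming bonds have made 28% of their change in bond order on average, with a synchronicity of 0.48 at the transition state. The blind forecast that the transition state would be central does not hold: this is an early transition state. Along the chain the same structure shows a bond order of 1.37 for C6-C5 at the transition state, a bond order of 1.44 for C8-C6 and a bond order of 1.49 for C5-C7. Between the two alkyne carbons stands a bond order of 2.26 for C2-C3. The path runs in one stage, and along the path C7-C3 lags behind C8-C2.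

The electronic side of the encounter comes next. The separated partners have the HOMO of partner A at -5.6 eV at B3LYP-D3(BJ)/def2-SVP and the LUMO of partner B at -1.2 eV at B3LYP-D3(BJ)/def2-SVP. The gap from the HOMO of partner B to the LUMO of partner A at B3LYP-D3(BJ)/def2-SVP, 6.2 eV, is larger than the gap from the HOMO of partner A to the LUMO of partner B at B3LYP-D3(BJ)/def2-SVP, 4.4 eV. At the saddle point, partner A has given up 0.17 e of charge at the transition state, and partner B has taken up 0.17 e of charge at the transition state.

Energies enter the discussion at this point, and one convention governs them. Unless the sentence names something else, read every energy as electronic energy with zero-point energy at ωB97M-V/def2-TZVP on geometries from B3LYP-D3(BJ)/def2-SVP in the gas phase and every barrier as measured from the separated molecules. The price of reshaping each partner is the natural place to begin: the electronic distortion energy of partner A at B3LYP-D3(BJ)/def2-SVP in the gas phase, 14.4 kcal/mol, and that of partner B, 14.9 kcal/mol, are about the same. Against that price stands the attraction between the reshaped partners, and the 14.4 kcal/mol of electronic energy to distort partner A, the 14.9 kcal/mol of electronic energy to distort partner B and the electronic interaction energy of -15.1 kcal/mol between them add up to the barrier of 14.2 kcal/mol in electronic energy above the separated molecules at B3LYP-D3(BJ)/def2-SVP in the gas phase. The surrounding medium can be tested on the same structures. At B3LYP-D3(BJ)/def2-SVP, in electronic energy, the SMD (solvation model based on density) continuum model of acetonitrile in place of the gas phase moves the barrier, counted from the separated molecules, by 0.3 kcal/mol: the two values count as about the same. At B3LYP-D3(BJ)/def2-SVP, in electronic energy, the SMD (solvation model based on density) continuum model of toluene in place of the gas phase moves the barrier, counted from the separated molecules, by 0.7 kcal/mol: the two values count as about the same.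

Over the whole step the calculation gives a reaction energy that comes to -55.3 kcal/mol between the separate, relaxed molecules of the two sides, in electronic energy with zero-point energy at ωB97M-V/def2-TZVP//B3LYP-D3(BJ)/def2-SVP in the gas phase. For the climb itself, one set of structures, the saddle point and the minima on both sides as optimised at B3LYP-D3(BJ)/def2-SVP, gives a barrier in electronic energy with zero-point energy above the separated molecules in the gas phase of 15.7 kcal/mol at B3LYP-D3(BJ)/def2-SVP, 18.5 kcal/mol at B3LYP-D3(BJ)/def2-TZVP, 14.8 kcal/mol at PBE0-D3(BJ)/def2-SVP, 16.9 kcal/mol at PBE0-D3(BJ)/def2-TZVP and 24.2 kcal/mol at ωB97M-V/def2-TZVP. The blind forecast of 22.0 kcal/mol for the barrier in electronic energy with zero-point energy above the separated molecules at ωB97M-V/def2-TZVP//B3LYP-D3(BJ)/def2-SVP in the gas phase came out 2.2 kcal/mol too low.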